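Read the two reactants as drawn, `C/[N:4]=[C:2](\N)[CH:7]=[C:9](C)C` and `C/[N:4]=[C:2](\N)[C:7](C)=[C:9](C)C`. At one end of the chain C2 carries an amino group and a double bond to N4, and N4 carries a methyl group. At the other end C9 carries two methyl groups and a double bond to C7. C7 links C9 to C2.

Which bonds must change? C9-N4 forms and closes a four-membered ring of N4, C9, C7 and C2. In the same step C9-C7 drops to a single bond, C2-C7 rises to a double bond and C2-N4 drops to a single bond.

What is varied? Only the group on C7: a hydrogen in the hydrogen member, a methyl group in the methyl member. C7 gains no bond and loses none; it stands next to C9, one end of the bond that forms, and next to C2.

Which member should have the lower barrier? The forecaster reasoned that the methyl group on C7 would press on the two methyl groups of C9 on one side and on C2 with its substituents on the other. That pressure should twist the open chain and weaken the conjugation between its double bonds. The methyl reactant would then start from a raised, twisted point. The transition state should itself be twisted, so a twisted reactant would have less to pay on the way there. The forecaster concluded that the methyl member would have the lower barrier, and that the twisted reactant would be the cause of the gap. The forecaster guessed a definite size for that gap.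

What follows is electronic energy at ωB97M-V/def2-TZVP on geometries from B3LYP-D3(BJ)/def2-SVP in the gas phase wherever nothing else is named, with each barrier counted from the minimum at the reactant end of the path. Concerning the two barriers, the blind forecast that the methyl member would have the lower barrier holds: the barrier in electronic energy above the minimum at the reactant end of the path at ωB97M-V/def2-TZVP//B3LYP-D3(BJ)/def2-SVP in the gas phase for the hydrogen member, 45.8 kcal/mol, is higher than that for the methyl member, 43.3 kcal/mol. The blind forecast of 2.0 kcal/mol for the gap by which the methyl member would lie below the other, both barriers taken in electronic energy above the minimum at the reactant end of the path at ωB97M-V/def2-TZVP//B3LYP-D3(BJ)/def2-SVP in the gas phase, came out 0.5 kcal/mol too small, which counts as a hit.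

From one member to the other, the barrier in electronic energy above the minimum at the reactant end of the path at ωB97M-V/def2-TZVP//B3LYP-D3(BJ)/def2-SVP in the gas phase of the methyl member lies 2.5 kcal/mol below that of the hydrogen member.

Next come the two transition states. The bond orders are of Wiberg's kind, in the IAO basis, at B3LYP-D3(BJ)/def2-SVP. How far has the ring-closing bond come in each? In the calculation, the share of its change in bond order that C9-N4 has made at the transition state of the hydrogen member, 50%, and that at the transition state of the methyl member, 50%, are about the same. As for the place on the path, the transition state is central in both members.

Where does the step end? Both products hold the four-membered ring, with C2-C7 drawn as its double bond. Computed for the two ends of the path, the reaction energy in electronic energy between the minima at the two ends of the path at ωB97M-V/def2-TZVP//B3LYP-D3(BJ)/def2-SVP in the gas phase for the hydrogen member, 18.8 kcal/mol, is higher than that for the methyl member, 14.6 kcal/mol.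

How do the barriers look with the method that made the geometries? In the calculation, the hydrogen member has a 46.0 kcal/mol barrier in electronic energy above the minimum at the reactant end of the path at B3LYP-D3(BJ)/def2-SVP in the gas phase for the hydrogen member. The methyl member has a 41.4 kcal/mol barrier in electronic energy above the minimum at the reactant end of the path at B3LYP-D3(BJ)/def2-SVP in the gas phase for the methyl member.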